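`COC[C:8](COC)=[S+:4][O-:3].FC(F)(F)[C:7]#[CH:5]>>COC[C:8]1(COC)[S:4][O:3][C:7](C(F)(F)F)=[CH:5]1`

`N#CC[C:8](CC#N)=[S+:4][O-:3].FC(F)(F)[C:7]#[CH:5]>>N#CC[C:8]1(CC#N)[S:4][O:3][C:7](C(F)(F)F)=[CH:5]1`

The pair shown is made of two reactions of a single class: from left to right as drawn, a 1,3-dipolar cycloaddition of a sulfine (a thiocarbonyl oxide) to an alkyne each time.

One change separates the two: where the methoxymethyl member has a methoxymethyl group, the cyanomethyl member has a cyanomethyl group, and each sulfine carries two of them. Left-hand side of each member: two separate molecules. One is the sulfine, with C8 double-bonded to S4, a positive formal charge on S4 and a negative one on O3. The other is the alkyne, with the trifluoromethyl group on C7, hydrogen on C5, and a triple bond joining those two carbons. Right-hand side: one molecule, a five-membered ring running C8, S4, O3, C7, C5 and back to C8, with no formal charges. For both members the new bonds are the same two: C8-C5 forms and O3-C7 forms. C8-S4 drops to a single bond. C5-C7 is a triple bond on the left and a double bond on the right. No bond between labelled atoms is gone outright. Now the varied groups. On the left-hand side both are bonded directly to C8, an atom whose bonds change. On the right-hand side they are on that same atom, now a ring carbon with four single bonds. In each group a methylene carbon is the atom attached to C8, and the methoxy or cyano end lies one atom out from there.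

The four reaction energies are electronic energies, computed for the gas phase; right-hand side less left-hand side, taken between the separate, relaxed molecules of the two sides: that is either member's reaction energy; lower means further towards the negative; at 1.0 kcal/mol or less apart, two reaction energies are too close to call; the four numbers rest on the structures optimised at B3LYP-D3(BJ)/def2-SVP.

The reaction energies at B3LYP/def2-SVP are -64.2 kcal/mol (the methoxymethyl member) and -60.5 kcal/mol (the cyanomethyl member): a difference of 3.7 kcal/mol, and the methoxymethyl member lies lower.

Taken at B3LYP-D3(BJ)/def2-SVP, the reaction energy is -70.1 kcal/mol in the methoxymethyl member's case and -67.9 kcal/mol in the cyanomethyl member's, so that the methoxymethyl member lies 2.2 kcal/mol lower.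

The difference, the cyanomethyl member's reaction energy less the methoxymethyl member's, is what a formal exchange would cost or give: the cyanomethyl member's reaction forwards together with the methoxymethyl member's backwards.

On going from B3LYP/def2-SVP to B3LYP-D3(BJ)/def2-SVP the reaction energy of the methoxymethyl member shifts by -5.9 kcal/mol, the one of the cyanomethyl member by -7.4 kcal/mol; that takes the difference from +3.7 kcal/mol to +2.2 kcal/mol: a change of 1.5 kcal/mol.

Within the class (566 counted pairs from 461 reactions), this change of level shifts a reaction energy by 8.4 kcal/mol and the difference within a pair by 0.7 kcal/mol, median sizes; in eight pairs out of ten the difference changes by at most 1.3 kcal/mol; a lower member can be named at B3LYP/def2-SVP in 429 pairs: at B3LYP-D3(BJ)/def2-SVP the same member is lower in 390, the other in 1, and the call is too close in 38; this pair is part of that count.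

Looking ahead to the next pair of this class, take the difference as it stands at B3LYP/def2-SVP and use that value at B3LYP-D3(BJ)/def2-SVP: eight pairs out of ten stay within 1.3 kcal/mol; the ranking is kept in 390 of 429 ranked pairs; the 0.7 kcal/mol of a difference compares with 8.4 kcal/mol for a reaction energy on its own: at least double; the 1.3 kcal/mol reflects how the differences scatter, not how accurate either level is.

This pair's own difference changes by 1.5 kcal/mol between the two settings, outside the rule's 1.3 kcal/mol; the methoxymethyl member stays the lower member, at B3LYP/def2-SVP and at B3LYP-D3(BJ)/def2-SVP.

How often such an estimate holds was counted on some computed cases of the class; for further cases it may hold less often.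

Oxidised sulfur needs a larger basis than def2-SVP. On the same geometries the more reliable ωB97M-V/def2-TZVP gives reaction energies of -59.0 kcal/mol for the methoxymethyl member and -57.0 kcal/mol for the cyanomethyl member.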